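The bonds to be made and broken carry their atom labels in the reaction as drawn: `C/[N+:4]([CH2-:8])=[CH:7]/C#N.CS[C:9]#[C:5]C>>CS[C:9]1=[C:5](C)[C@@H:7](C#N)[N:4](C)[CH2:8]1`. As drawn, from left to right, this step is a 1,3-dipolar cycloaddition of an azomethine ylide to an alkyne. The two bonds to be made are C7-C5 and C8-C9, and every pair of atoms bonded in the reactants stays bonded in the product. The ylide, `[CH2-:8]/[N+:4](C)=[CH:7]\C#N`, is an open chain built around N4, which carries the formal positive charge and three neighbours. One neighbour is a methyl group. Another is C8, the methylene end, which carries the formal negative charge. The third is C7, joined to N4 by a double bond and bearing one hydrogen and the cyano group. The alkyne, `C[C:5]#[C:9]SC`, is also an open chain, with its triple bond between C9 and C5. C9 bears a methylthio group, with the sulfur attached directly to the alkyne carbon, and C5 bears a methyl group. The pairing of the reacting atoms is fixed by the labels: C7 meets C5, and C8 meets C9. The cyano-bearing carbon of the ylide thus becomes bonded to the methyl-bearing carbon of the alkyne, and the methylene end to the sulfur-bearing carbon. The product, `CS[C:9]1=[C:5](C)[C@@H:7](C#N)[N:4](C)[CH2:8]1`, is a neutral five-membered ring of C9, C5, C7, N4 and C8. In this ring, C5-C9 drops to a double bond, and N4 is an amine nitrogen with its methyl group and three single bonds. C7 is now a stereocentre, drawn with one configuration, and it bears its hydrogen and the cyano group. Geometries from B3LYP-D3(BJ)/def2-SVP; on them electronic energies in the gas phase, barriers from the complex of the two partners. The two molecules first bind to a complex that lies 9.3 kcal/mol below them at B3LYP-D3(BJ)/def2-SVP; the saddle point lies above that complex and 0.6 kcal/mol below the separated molecules: hence the barriers here count from the complex. The depth of the complex is no sharp number here: in a double-zeta basis close partners borrow each other's basis functions, and that lowers both the complex and the transition state by a few kcal/mol against the separated molecules. Between B3LYP-D3(BJ)/def2-SVP and B3LYP-D3(BJ)/def2-TZVP this step's barrier moves by +0.5 kcal/mol: from 8.7 kcal/mol to 9.2 kcal/mol. Over 137 steps of the class, computed alike, that change has a median of +0.9 kcal/mol; its middle eight tenths run from +0.2 kcal/mol to +1.4 kcal/mol: this step lies inside that span. Add the class's median to a barrier at B3LYP-D3(BJ)/def2-SVP: in eight of ten or more of these steps the sum lay within 0.7 kcal/mol of the barrier at B3LYP-D3(BJ)/def2-TZVP; on a next step of the class allow for as much. For this step too the sum came within the allowance: 9.6 kcal/mol, 0.4 kcal/mol from its barrier at B3LYP-D3(BJ)/def2-TZVP; with nothing added the two barriers lie 0.5 kcal/mol apart; this step is itself among the 137 steps counted.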